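Notes to self on this one step: `O=C1CC[N+:3](=[CH2:8])[N-:6]1.C1COC([C:9]#[CH:4])O1>>O=C1CC[N:3]2[CH2:8][C:9](C3OCCO3)=[CH:4][N:6]12`.

The forecaster reasoned that a stabilized dipole embedded in a ring should carry a moderate distortion cost.

The step drawn here, read from left to right, is a 1,3-dipolar cycloaddition of an azomethine imine to an alkyne.

Partner A is `[CH2:8]=[N+:3]1CCC(=O)[N-:6]1`, which bears N3, N6 and C8, and partner B is `[CH:4]#[C:9]C1OCCO1`, which bears C4 and C9.

Reading the drawing comes next, atom by atom. In partner A the dipole runs from the methylene carbon C8 through N3, which carries the formal positive charge, to N6, which carries the formal negative charge and is bonded to the carbonyl carbon. Partner A's ring is five-membered. In partner B, C9 is the internal alkyne carbon and carries the cyclic acetal, while C4 is the terminal carbon with its one hydrogen. The drawing asks for two new bonds: C8-C9 forms and N6-C4 forms. C8-N3 drops to a single bond, and the triple bond C9-C4 becomes the double bond of the product. The product is two five-membered rings sharing a nitrogen-nitrogen bond. The acetal ring stays as drawn, and so do the carbonyl group and the two ring methylene groups of partner A.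

The forecaster judged the alkyne to be unactivated apart from weak induction from the acetal oxygens. The forecaster inferred a value for the barrier from that and from the distortion cost of the dipole. The forecaster expected the acetal near C9 to compress the forming C8-C9 bond somewhat. The forecaster reasoned that nitrogen-carbon bond formation should trail because of lone-pair repulsion with the alkyne pi system. The forecaster concluded that the C8-C9 distance at the saddle point would be shorter than the N6-C4 distance. The forecaster pictured both forming bonds as partly made at the saddle point, and it concluded that the transition state would be central.

Now the calculation, beginning with the orbitals of the two partners. Partner A has the HOMO of partner A at -6.2 eV at B3LYP-D3(BJ)/def2-SVP and the LUMO of partner A at -1.7 eV at B3LYP-D3(BJ)/def2-SVP. Partner B has the HOMO of partner B at -7.3 eV at B3LYP-D3(BJ)/def2-SVP and the LUMO of partner B at 0.6 eV at B3LYP-D3(BJ)/def2-SVP. The gap from the HOMO of partner B to the LUMO of partner A at B3LYP-D3(BJ)/def2-SVP, 5.6 eV, is smaller than the gap from the HOMO of partner A to the LUMO of partner B at B3LYP-D3(BJ)/def2-SVP, 6.8 eV.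

Then the path as a whole. Along the path the bonds change in one stage.

Next come the saddle point and its two new bonds. The optimised structure has a C8-C9 distance of 2.20 Å at the transition state. The forecast of 2.22 Å for C8-C9 proved 0.02 Å too long, which counts as a hit. On the nitrogen side, the same structure has an N6-C4 distance of 2.23 Å. The forecast of 2.38 Å for N6-C4 proved 0.15 Å too long, which counts as a hit. The finished ring has a C8-C9 distance of 1.52 Å at the product end of the path and an N6-C4 distance of 1.39 Å.

Then the height of the climb, and the convention for these notes: unless the sentence names something else, read every energy as electronic energy at ωB97M-V/def2-TZVP on geometries from B3LYP-D3(BJ)/def2-SVP in the gas phase and every barrier as measured from the complex of the two partners. The continuum media come up at once, acetonitrile and then toluene. At B3LYP-D3(BJ)/def2-SVP, in electronic energy, a conductor-like polarizable continuum model of acetonitrile in place of the gas phase raises the barrier, counted from the complex of the two partners, by 2.5 kcal/mol. At B3LYP-D3(BJ)/def2-SVP, in electronic energy, the SMD (solvation model based on density) continuum model of acetonitrile in place of the gas phase raises the barrier, counted from the complex of the two partners, by 2.0 kcal/mol. Toluene next. At B3LYP-D3(BJ)/def2-SVP, in electronic energy, a conductor-like polarizable continuum model of toluene in place of the gas phase raises the barrier, counted from the complex of the two partners, by 1.3 kcal/mol. At B3LYP-D3(BJ)/def2-SVP, in electronic energy, the SMD (solvation model based on density) continuum model of toluene in place of the gas phase moves the barrier, counted from the complex of the two partners, by 0.7 kcal/mol: the two values count as about the same.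

Then the comparison across functionals and basis sets. Level after level on the same structures (the saddle point and the minima on both sides, from B3LYP-D3(BJ)/def2-SVP), the barrier in electronic energy above the complex of the two partners in the gas phase reads 13.2 kcal/mol at B3LYP-D3(BJ)/def2-SVP, 11.0 kcal/mol at PBE0-D3(BJ)/def2-SVP, 12.5 kcal/mol at PBE0-D3(BJ)/def2-TZVP, 15.0 kcal/mol at ωB97X-D/def2-SVP and 15.3 kcal/mol at ωB97M-V/def2-TZVP. The blind forecast of 17.5 kcal/mol for the barrier in electronic energy above the complex of the two partners at ωB97M-V/def2-TZVP//B3LYP-D3(BJ)/def2-SVP in the gas phase proved 2.2 kcal/mol too high. Set against that climb stands a -53.9 kcal/mol reaction energy in electronic energy between the minima at the two ends of the path at ωB97M-V/def2-TZVP//B3LYP-D3(BJ)/def2-SVP in the gas phase.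

Back to the saddle point for the electrons, and a definition for later reading: by bond order is meant the Wiberg bond order in the IAO basis, by charge the IAO charge, at B3LYP-D3(BJ)/def2-SVP. Charges come first, each atom at the reactant end beside its value at the saddle point. The nitrogen end of the dipole has a charge of -0.34 e on N6 at the reactant end of the path, then a charge of -0.29 e on N6 at the transition state. The carbon end of the dipole has a charge of -0.22 e on C8 at the reactant end of the path, then a charge of -0.17 e on C8 at the transition state. On the alkyne, the internal carbon has a charge of -0.09 e on C9 at the reactant end of the path, then a charge of -0.12 e on C9 at the transition state. The terminal carbon has a charge of -0.18 e on C4 at the reactant end of the path, then a charge of -0.16 e on C4 at the transition state. Now the two partners as wholes. Partner A has given up 0.05 e of charge at the transition state, and partner B has taken up 0.05 e of charge at the transition state.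

Bond orders are the last thing to write down. The bond order of C8-C9 at the transition state, 0.32, and that of N6-C4, 0.28, are about the same. The two drawn multiple bonds show a bond order of 1.41 for C8-N3 at the transition state and a bond order of 2.50 for C9-C4. As a share of the whole change, C8-C9 has made 32% of its change in bond order, and N6-C4 has made 25% of its change in bond order. The two forming bonds have made 28% of their change in bond order on average, with a synchronicity of 0.88 at the transition state.

That leaves the position of the saddle point on the path. The blind forecast that the transition state would be central does not hold: the saddle point is early.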